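Two bonds to make and one to break: in `C[Si](C)(C)CC[C:2]#[CH:4].C[S:7][OH:5]>>C[Si](C)(C)CC[C:2](=[CH2:4])[S@@:7](C)=[O:5]`, C4-H5 and C2-S7 form and O5-H5 breaks. As someone who makes molecules, I read that as a plain hand-over. H5 moves from O5 to C4, the terminal alkyne carbon, and S7 of `C[S:7][OH:5]` attaches to C2, the inner alkyne carbon, with O5 staying on S7.

Now the one change. Keep the partner and the alkyne, and swap the group on the methylene carbon attached to C2. The (trimethylsilyl)methyl group of `[CH:4]#[C:2]CC[Si](C)(C)C` gives way to the 4-(trifluoromethyl)phenyl group of `[CH:4]#[C:2]Cc1ccc(C(F)(F)F)cc1`. This group stands on no reacting atom but on a neighbour of one: the methylene carbon lies between it and C2.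

That leaves two open questions. How far does the barrier move with this swap? And what do the three bonds look like in each member at the transition state?

For the energies, unless something else is named, an energy here is an electronic energy at ωB97M-V/def2-TZVP on geometries from B3LYP-D3(BJ)/def2-SVP in the gas phase, and a barrier is counted from the complex of the two partners. On the barrier itself, going from the (trimethylsilyl)methyl member to the 4-(trifluoromethyl)phenyl member lowers the barrier in electronic energy above the complex of the two partners at ωB97M-V/def2-TZVP//B3LYP-D3(BJ)/def2-SVP in the gas phase by 1.2 kcal/mol, from 20.2 kcal/mol to 19.0 kcal/mol.

Now each transition state, bond by bond. By bond order is meant the Wiberg bond order in the IAO basis, at B3LYP-D3(BJ)/def2-SVP. The methylene carbon is bonded to C2. What, then, of C2-S7, the new bond at that carbon: how long is it, and how much of its change has it made? And what of the hydrogen, with C4-H5 forming at the alkyne end and O5-H5 breaking at the oxygen? The two members are about the same in the C4-H5 distance, the C2-S7 distance, the O5-H5 distance, the share of its change in bond order that C4-H5 has made, the share of its change in bond order that C2-S7 has made and the share of its change in bond order that O5-H5 has made, all at the transition state.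

Within each member, the two bonds to H5 can be read against each other. At the transition state of the (trimethylsilyl)methyl member, O5-H5 and C4-H5 are about equally far along, and at the transition state of the 4-(trifluoromethyl)phenyl member, O5-H5 and C4-H5 are about equally far along. As for where this point lies on the path, the transition state is central in both members.

Where does the step end? The reaction energy in electronic energy between the minima at the two ends of the path at ωB97M-V/def2-TZVP//B3LYP-D3(BJ)/def2-SVP in the gas phase for the (trimethylsilyl)methyl member, -23.3 kcal/mol, and that for the 4-(trifluoromethyl)phenyl member, -23.5 kcal/mol, are about the same.

The method that built the geometries also gives barriers of its own. It shows a 17.2 kcal/mol barrier in electronic energy above the complex of the two partners at B3LYP-D3(BJ)/def2-SVP in the gas phase for the (trimethylsilyl)methyl member. Next to that stands a 15.4 kcal/mol barrier in electronic energy above the complex of the two partners at B3LYP-D3(BJ)/def2-SVP in the gas phase for the 4-(trifluoromethyl)phenyl member.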